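`CC(=O)O/[CH:7]=[CH:8]/[CH:9]=[CH:6]/C.N#C[C:4]#[CH:1]`

The ring of atoms in which the bonds change holds six carbons: C6, C9, C8, C7, C4 and C1. Where does each of them stand on the two sides of the step?

`CC(=O)O/[CH:7]=[CH:8]/[CH:9]=[CH:6]/C.N#C[C:4]#[CH:1]>>CC(=O)O[C@H:7]1[CH:8]=[CH:9][C@@H:6](C)[CH:1]=[C:4]1C#N`

As drawn, from left to right, this step is a Diels-Alder reaction with an alkyne as the dienophile.

What are the molecules on the left? The diene `C/[CH:6]=[CH:9]/[CH:8]=[CH:7]/OC(C)=O` is an open chain in which C7 and C8 share a double bond, as do C9 and C6, with a single bond C9-C8 between the two pairs. The alkyne `[CH:1]#[C:4]C#N` brings the triple bond C1-C4.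

What stands on the right? A single molecule, `CC(=O)O[C@H:7]1[CH:8]=[CH:9][C@@H:6](C)[CH:1]=[C:4]1C#N`, whose six-membered carbon ring is drawn with a defined configuration at C7 and at C6.

Which bonds are new, and which are gone? Two bonds form: C6-C1 and C7-C4. No pair of bonded atoms on the left comes apart. C8-C7 drops to a single bond, C6-C9 drops to a single bond, and C9-C8 rises to a double bond. C1-C4, triple on the left, is drawn double on the right.

What sits at the four carbons that receive a new bond? C7 carries the oxygen of the acetate ester group and C6 a methyl group. C4 carries the cyano group and C1 a hydrogen. The new bonds join the oxygen-bearing C7 to the cyano-bearing C4, and the methyl-bearing C6 to C1.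

Energies, geometries and harmonic frequencies alike come from B3LYP-D3(BJ)/def2-SVP, gas phase; throughout this class two molecules become one; both reaction energies are differences between the separate, relaxed molecules of the two sides, product side less reactant side. This step has an electronic reaction energy of -62.8 kcal/mol; with zero-point energy it stands at -57.6 kcal/mol: a correction of +5.2 kcal/mol. Zero-point energy is what vibrations hold even at absolute zero; two molecules end as one, so free motion has turned into further vibrations, and the product side holds more zero-point energy. Class aside, over 22,029 computed steps in which two molecules become one, none larger than 28 non-hydrogen atoms, the corrections centre on a median of +4.5 kcal/mol, with four in five between +3.4 kcal/mol and +5.6 kcal/mol; a step of an unknown class can go by this: add 4.5 kcal/mol to its electronic reaction energy, give or take 1.1 kcal/mol. That count is mostly of cycloadditions, though, and a whole class of any kind can lie outside its margin. Within the class, over 121 counted steps, the correction has its median at +4.5 kcal/mol; +3.7 kcal/mol to +5.2 kcal/mol holds four of five; the step told here stands at the upper end of that range. On a further step of the class the estimate of the reaction energy with zero-point energy is its electronic reaction energy plus 4.5 kcal/mol, give or take 0.8 kcal/mol, as far as that range reaches from the median; what the margin covers is the correction's spread, not the error of a reaction energy. This step by the coarser rule: -58.3 kcal/mol, against -57.6 kcal/mol from the calculation, a gap of 0.7 kcal/mol, inside that rule's margin of 1.1 kcal/mol. By the class's rule the estimate is -62.8 kcal/mol plus 4.5 kcal/mol, or -58.3 kcal/mol: a gap of 0.7 kcal/mol to the computed -57.6 kcal/mol, inside that rule's margin of 0.8 kcal/mol; on this step neither rule is the closer.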